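`c1ccc([N-:5][N+:1]#[CH:6])cc1.C[C@H](C(F)F)[CH:8]=[O:7]`

N5 carries a phenyl ring and a formal negative charge, and its neighbour N1 carries a formal positive charge. C6, at the far end of that chain, bears a single hydrogen. In the other molecule, C8 and O7 make up an aldehyde group, and C8 stands next to a stereocentre that holds a methyl group and a difluoromethyl group.

The reaction as drawn is `c1ccc([N-:5][N+:1]#[CH:6])cc1.C[C@H](C(F)F)[CH:8]=[O:7]>>C[C@H](C(F)F)[C@@H:8]1[N:5](c2ccccc2)[N:1]=[CH:6][O:7]1`.

As drawn, from left to right, this step is a 1,3-dipolar cycloaddition of a nitrile imine to a carbonyl group.

Two bonds form, C6-O7 and N5-C8. O7-C8 drops to a single bond, and C6-N1 is drawn triple on the left and double on the right. The product holds a five-membered ring of C8, N5, N1, C6 and O7.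

How high is the saddle point between these two ends, which kind of energy is being quoted, and from which zero is the height counted?

Take the plainest convention to begin with: unless something else is named, an energy here is an electronic energy at ωB97M-V/def2-TZVP on geometries from B3LYP-D3(BJ)/def2-SVP in the gas phase and a barrier is counted from the separated molecules. On that footing the calculation gives a barrier of 3.5 kcal/mol in electronic energy above the separated molecules at ωB97M-V/def2-TZVP//B3LYP-D3(BJ)/def2-SVP in the gas phase.

What becomes of this figure once vibrations enter? With the zero-point term, the step has a barrier of 4.8 kcal/mol in electronic energy with zero-point energy above the separated molecules at ωB97M-V/def2-TZVP//B3LYP-D3(BJ)/def2-SVP in the gas phase.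

And the next kind of energy along? The same saddle point shows a barrier of 4.3 kcal/mol in enthalpy above the separated molecules at ωB97M-V/def2-TZVP//B3LYP-D3(BJ)/def2-SVP in the gas phase.

Where does free energy place it? The computed value is a barrier of 18.3 kcal/mol in free energy (harmonic, 1 atm) above the separated molecules at ωB97M-V/def2-TZVP//B3LYP-D3(BJ)/def2-SVP in the gas phase.

Low modes can be handled in another way. That treatment yields a barrier of 19.2 kcal/mol in free energy (low modes after Grimme, 1 atm) above the separated molecules at ωB97M-V/def2-TZVP//B3LYP-D3(BJ)/def2-SVP in the gas phase.

A standard state names the reference at which the free energy of a species is quoted, and for a dissolved species that reference is a fixed molar concentration. On this reference the step has a barrier of 16.4 kcal/mol in free energy (harmonic, 1 M) above the separated molecules at ωB97M-V/def2-TZVP//B3LYP-D3(BJ)/def2-SVP in the gas phase. The other treatment of low modes comes to a barrier of 17.3 kcal/mol in free energy (low modes after Grimme, 1 M) above the separated molecules at ωB97M-V/def2-TZVP//B3LYP-D3(BJ)/def2-SVP in the gas phase.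

So far every count began at the separated molecules. Does the same saddle point have a second zero? From that second zero the calculation finds a barrier of 9.9 kcal/mol in electronic energy above the complex of the two partners at ωB97M-V/def2-TZVP//B3LYP-D3(BJ)/def2-SVP in the gas phase. Free energy has this zero too, with a barrier of 12.7 kcal/mol in free energy (harmonic, 1 M) above the complex of the two partners at ωB97M-V/def2-TZVP//B3LYP-D3(BJ)/def2-SVP in the gas phase.

How far apart do the two zeros lie? Counted from the complex of the two partners the barrier in electronic energy at B3LYP-D3(BJ)/def2-SVP in the gas phase is 8.3 kcal/mol higher than counted from the separated molecules. The depth of the complex is no sharp number here: in a double-zeta basis close partners borrow each other's basis functions, and that lowers both the complex and the transition state by a few kcal/mol against the separated molecules.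

Where does the step lead?

The step has a reaction energy that comes to -50.3 kcal/mol in electronic energy between the minima at the two ends of the path at ωB97M-V/def2-TZVP//B3LYP-D3(BJ)/def2-SVP in the gas phase.

It also has a reaction energy that comes to -43.4 kcal/mol in electronic energy between the minima at the two ends of the path at B3LYP-D3(BJ)/def2-SVP in the gas phase.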